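Question: which bonds between the labelled atoms have to be made and broken in `CC(C)C[C:4]([C-:1](C#N)[N+:8](C)=[CH2:7])=[O:6]>>CC(C)C[C:4]1=[C:1](C#N)[N:8](C)[CH2:7][O:6]1`, and what is each side of it?

As drawn, from left to right, this step is a ring closure of an acyl azomethine ylide to a 4-oxazoline.

C7-O6 has to be made: it is the one new bond between two atoms that stand apart in the reactant. No pair of atoms bonded in the reactant comes apart in the product; what is lost is the second bond of two double bonds. N8-C7 drops to a single bond, and C4-O6 drops to a single bond. C1-C4 rises to a double bond.

The reactant, `[CH2:7]=[N+:8](C)[C-:1](C#N)[C:4](=[O:6])CC(C)C`, is an open chain with two formal charges, plus on N8 and minus on C1. In it, O6 is the carbonyl oxygen on C4, and C7 is the methylene end of the double bond from N8. The new bond joins these two ends of the chain.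

The product, `CC(C)CC1=C(C#N)N(C)CO1`, carries no formal charge and holds one five-membered ring, with one oxygen, one nitrogen and three carbons in it.

Of the groups at the reacting atoms, the cyano group stands on C1 and the isobutyl group on C4. N8 bears a methyl group, and C7 bears two hydrogens.

Throughout this class one molecule becomes another; a single level serves throughout, B3LYP-D3(BJ)/def2-SVP in the gas phase, for geometries and harmonic frequencies too; the two reaction energies told here are taken between the reactant and the product, each at its lowest located minimum, as the product side's energy less the reactant side's; each species counts as an ideal gas at 1 atm, 298.15 K; what is called the entropy term is minus the temperature times the change of entropy: plus where entropy is lost, minus where it is gained. In electronic energy the reaction energy is -3.4 kcal/mol, in free energy -1.9 kcal/mol: this step's correction comes to +1.5 kcal/mol. By itself the entropy term is +0.9 kcal/mol: no molecule is gained or lost, so almost none of the free motion becomes vibration, or vibration free motion; the rest of the correction, +0.6 kcal/mol, is zero-point energy and thermal enthalpy. Across all classes, over 17,607 computed steps in which one molecule becomes another (none larger than 26 non-hydrogen atoms), the correction has a median of +0.1 kcal/mol, and four in five lie between -1.6 kcal/mol and +3.1 kcal/mol; without a class to go by, the rule by the count of molecules gives the estimate: the electronic reaction energy itself, with a margin of 3.0 kcal/mol. For the 55 steps counted in this class alone the correction has a median of +1.3 kcal/mol and spans +0.8 kcal/mol to +1.8 kcal/mol in four cases of five; the step told here stands inside that range. The class's own rule puts the reaction energy in free energy of a further step of the class at its electronic reaction energy plus 1.3 kcal/mol, margin 0.5 kcal/mol, and at least four in five of the counted corrections lie that near the median; neither margin says how accurate a reaction energy is at this level: each measures the spread of the correction. Worked on this step, the rule by the count of molecules keeps -3.4 kcal/mol; the calculation has -1.9 kcal/mol; the two lie 1.5 kcal/mol apart, inside the count's margin of 3.0 kcal/mol. By the class's rule the estimate is -3.4 kcal/mol plus 1.3 kcal/mol, or -2.1 kcal/mol: a gap of 0.2 kcal/mol to the computed -1.9 kcal/mol, inside that rule's margin of 0.5 kcal/mol; of the two the class's rule lands nearer.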